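The groups at the reacting atoms of `CC(=O)[CH:9]=[N+:1]=[N-:8].C/[N:4]=[CH:2]/CCC#N>>CC(=O)[C@@H:9]1[N:1]=[N:8][N:4](C)[C@H:2]1CCC#N` can be read off the drawing. In the diazo compound `CC(=O)[CH:9]=[N+:1]=[N-:8]`, C9 carries one hydrogen and an acetyl group, and the carbonyl carbon of that group stands directly beside C9. From C9 the diazo unit runs through N1, which bears the formal positive charge, to the terminal N8, which bears the formal negative charge. In the imine `C/[N:4]=[CH:2]/CCC#N`, N4 carries a methyl group. Its partner in the double bond, C2, carries one hydrogen and a chain of two methylene groups that ends in a cyano group. The cyano carbon thus lies three bonds from C2. The acetyl, methyl and cyano groups all reappear unchanged in the product. As drawn, from left to right, this step is a 1,3-dipolar cycloaddition of a diazo compound to an imine.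

Two new bonds form in this step. C9-C2 forms between the diazo carbon and the imine carbon, and N8-N4 forms between the terminal nitrogen of the diazo compound and the imine nitrogen. C9-N1 drops to a single bond, and C2-N4 drops to a single bond. N1-N8 is drawn as a double bond on each side of the arrow. No atom is lost: the product `CC(=O)[C@@H:9]1[N:1]=[N:8][N:4](C)[C@H:2]1CCC#N` holds every atom of the two partners. It contains a ring of five atoms, running C9, N1, N8, N4, C2 and back to C9. On that ring C9 bears the acetyl group, N4 the methyl group and C2 the chain with the cyano group. C9 and C2 each keep one hydrogen and are drawn as stereocentres, and the product carries no formal charges. At the saddle point the reacting atoms form a ring of five atoms, and the carbonyl of the acetyl group is s-cis to the reacting C9-N1 double bond. The calculation follows the path from that saddle point down to both ends. How far have C9-C2 and N8-N4 come at the saddle point of this step?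

At B3LYP-D3(BJ)/def2-SVP in the gas phase: electronic energies, counted from the complex of the two partners; a bond's progress is the share made of its change in Wiberg bond order between the path's two ends. 29.0 kcal/mol up to the saddle point, -10.4 kcal/mol from end to end of the path. The saddle point has C9-C2 at 2.06 Å (bond order 0.46) and N8-N4 at 2.08 Å (bond order 0.38). 40%: so far, on the mean, the two forming bonds have come at the saddle point; over 53 steps of the class, computed alike, the median is 37%, and the middle eight tenths run from 33% to 41%: this step lies at the upper edge of that span, within a point of its end. Halved at the median of their reaction energies, -14.6 kcal/mol, these steps show a median of 34% at the saddle points of the more downhill half and of 40% in the other half: in this class the bonds have come less far at the saddle points of the more downhill steps; this step is of the less downhill half. Three classes, computed alike and ordered by their median reaction energies, each with that median and, behind it, the median of how far the bonds have come at its saddle points: a 1,3-dipolar cycloaddition of a nitrile imine to a carbonyl group, 54 steps: -42.9 kcal/mol, 26%; this step's class, 53 steps: -14.6 kcal/mol, 37%; a 1,3-shift of a silyl group from nitrogen to oxygen, 90 steps: +4.7 kcal/mol, 50%. Of every 100 steps of this step's class 60 have the bond in C9-C2's place further along at the saddle point, 0 the one in N8-N4's place, and in 40 the two are level or no call can be made; for this step no call can be made. Eight of ten or more of the steps of this step's class keep within 4 points of its median; allow for as much on a next step of the class; less far the more downhill that next step is.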